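Student: How close can somebody come to the barrier and the transition-state geometry of this fragmentation from the drawn structures alone?

Let me begin with what the forecaster could see. It had the reactant `C=[C:9](N)[N:7](N)[C:8](=O)[OH:4]`, the two products `C=[C:9](N)[OH:4]` and `N[N:7]=[C:8]=O`, the list of bonds that change, and the method that was to be used. It had no energy, no length and no bond order. From the drawing anyone can read the following. O4 is the hydroxyl oxygen on C8, and C8 is bonded to N7. N7 also carries an amino group and is bonded to C9, the alkene carbon with its own amino group. In the step C9-O4 forms, N7-C9 breaks and C8-O4 breaks. The reacting atoms O4, C8, N7 and C9 close a ring of four atoms at the transition state.

The forecaster reasoned that such a tight four-centre shift would normally be costly. It thought that N7 and its amino group could push electron density toward C8 as O4 departs. It also thought that the amino group and the methylene end at C9 could stabilise positive character there. The barrier was therefore expected to be eased by these substituents, though the forecaster judged that moving an oxygen between two carbons through so small an array should still be expensive. On geometry, the forecaster argued that both partial bonds at C9 should be strongly stretched. It expected the breaking bond to nitrogen to be the shorter of the two, since C9 would keep its nitrogen until oxygen had come close. The forecaster concluded that the transition state would be central.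

Now to the calculation, starting with geometry. The optimised saddle point has C9-O4 at 1.82 Å at the transition state, on the way to C9-O4 at 1.35 Å at the product end of the path. For this forming bond, the blind forecast of 1.95 Å for C9-O4 at the transition state is 0.13 Å longer than the calculated value and counts as a hit. The bond from nitrogen to C9 begins as N7-C9 at 1.43 Å at the reactant end of the path, and the saddle point shows N7-C9 at 2.10 Å at the transition state. The forecast of 1.85 Å for N7-C9 is 0.25 Å shorter than the calculated value. The guess that N7-C9 would be shorter than C9-O4 at the transition state does not hold. The third bond of the ring goes from C8-O4 at 1.34 Å at the reactant end of the path to C8-O4 at 1.49 Å at the transition state.

How far has each bond come? A word on definitions: bond orders are Wiberg bond orders in the IAO basis and charges are IAO charges. By that count, N7-C9 has made 74% of its change in bond order at the transition state, while C9-O4 has made 39% of its change in bond order and C8-O4 has made 30% of its change in bond order. In the calculation on average the three forming and breaking bonds stand at 47% of their change in bond order. As to where the saddle point lies on the path, the blind forecast that the transition state would be central holds: this is a central transition state.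

That leaves the energy, and here a convention is needed: unless something else is named, an energy here is an electronic energy at B3LYP-D3(BJ)/def2-SVP in the gas phase, and a barrier is counted from the minimum at the reactant end of the path. The products are reached with a 25.6 kcal/mol reaction energy in electronic energy between the minima at the two ends of the path at B3LYP-D3(BJ)/def2-SVP in the gas phase. The climb to the four-membered saddle point comes out as a barrier in electronic energy above the minimum at the reactant end of the path at B3LYP-D3(BJ)/def2-SVP in the gas phase that comes to 80.2 kcal/mol. Set against that number, the blind forecast of 42.0 kcal/mol for the barrier in electronic energy above the minimum at the reactant end of the path at B3LYP-D3(BJ)/def2-SVP in the gas phase lies 38.2 kcal/mol under the calculated value.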